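In `C=[C:2]([NH:1]N)[CH:5](C)[CH:8]=O>>C=[C:2]=[CH:5]C.N[NH:1][CH:8]=O`, N1-C8 has to form, and C5-C8 and N1-C2 have to break. The class of this step gathers steps that start from one molecule, drawn from two public data sets and recomputed at one level, in each of which, as here, a carbon-nitrogen bond forms, a carbon-carbon bond breaks, a carbon-nitrogen bond breaks and a carbon-carbon single bond becomes a double bond. Of a structure only the changing bonds, and which of them have an atom in common, decide on membership; 10 non-hydrogen atoms is the largest member's size.

What sits at the reacting atoms of the open-chain reactant? C2 is an alkene carbon, with a double bond to a methylene end and single bonds to N1 and C5. N1 bears one hydrogen and a terminal amino nitrogen, and the two nitrogens make up a hydrazinyl group on C2. C5 is a saturated carbon that bears one hydrogen and a methyl group, besides its bonds to C2 and C8. C8 is the carbon of a formyl group, with one hydrogen and a double bond to oxygen.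

How do the bonds change? C5-C8 breaks, which parts the formyl group from C5, and N1-C8 forms, which places that group on N1. N1-C2 breaks, which parts the hydrazinyl nitrogens from C2. C5-C2 rises to a double bond. At the saddle point the reacting atoms N1, C2, C5 and C8 form a ring of four atoms.

What is new in the two products? C2 now has two double bonds, which makes the hydrocarbon an allene, and C5 is an allene carbon bearing the methyl group and one hydrogen. The second product is formylhydrazine, in which N1 bears the formyl carbon C8.

B3LYP-D3(BJ)/def2-SVP for energies, geometries and harmonic frequencies alike, an ideal gas at 298.15 K and 1 atm; in this class one molecule passes through the saddle point, and barriers count from the minimum at the reactant end of the path. Three terms lead from the electronic barrier to the free energy of activation: zero-point energy, thermal enthalpy, and minus the temperature times the entropy, each as a change. This step has an electronic barrier of 63.1 kcal/mol; in free energy it stands at 60.6 kcal/mol: a correction of -2.5 kcal/mol. 387 steps of the class are counted: their median correction is -1.9 kcal/mol, and four of five run from -3.4 kcal/mol to -0.8 kcal/mol; this step's correction lies inside that range. A margin of 1.5 kcal/mol around the electronic barrier less 1.9 kcal/mol took in at least four in five of these steps: keep it for a further step. Applied here the rule yields 61.2 kcal/mol, the calculation 60.6 kcal/mol; that leaves 0.6 kcal/mol, which is inside the margin.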